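In the step `[Pd+:6](<-[OH:3][B-:1](O)([c:5]1cccs1)O)([c:4]1cc(-c2csc(n2)NC(=O)C(=O)OCC)on1)<-[P:2](C(C)(C)C)(c1c(-c2ccccc2)cccc1)C(C)(C)C>>[Pd:6]([c:5]1sccc1)([c:4]1noc(-c2csc(NC(C(=O)OCC)=O)n2)c1)(<-[P:2](C(C)(C)C)(C(C)(C)C)c1ccccc1-c1ccccc1)<-[OH:3][B:1](O)O`, Pd6-C5 forms and C5-B1 breaks. The change drawn is a transmetalation from a bound boronate. Read from the left of the arrow, the cationic palladium Pd6 carries an isoxazole ring through C4 and a boronate through its oxygen O3. The phosphine is biphenylyl di-tert-butylphosphine, bound through P2. The isoxazole ring bears a thiazole ring, and that thiazole carries an amide nitrogen capped by an ethyl oxalyl group; this side chain stays untouched throughout the step. B1 holds O3, further hydroxyl oxygens and a thiophene ring attached through C5, and this thiophene is the group that moves. Read from the right of the arrow, the thiophene sits on Pd6 through C5, while B1 keeps its oxygens and stays attached to the metal through O3, now as a neutral boron centre. Both geometries and energies rest on a neural network potential, OrbMol v2. The drawing leaves several matters open. Does C5 touch the metal before the step begins? Which groups face each other across Pd6 as the thiophene crosses? How far along are the forming and breaking bonds at the top of the climb? What happens to the geometry at B1? How much energy does the transfer cost? This is a single step of the cycle, from a complex taken as formed. At the start C5 is bound to B1 and already reaches the fourth site on Pd6. At the transition state C5 stands opposite P2, and O3 opposite C4. The angle P2-Pd6-C5 is 167° at the saddle and 170° in the second minimum. At the transition state Pd6-C5 measures 2.12 Å; it is 2.30 Å in the first minimum and 2.02 Å in the second minimum. C5-B1 is 1.67 Å in the first minimum and 1.99 Å at the saddle point. The angle Pd6-C5-B1 passes from 85° in the first minimum to 80° in the transition structure. Pd6-O3 runs from 2.12 Å in the first minimum to 2.16 Å in the transition structure, and Pd6-C4 is 1.97 Å at all three points. The potential approximates ωB97M-V in def2-TZVPD. The total of the angles between the oxygens at B1 goes from 331° in the first minimum to 344° at the saddle point and to 360° in the second minimum. Counting starts at the starting form, with gas-phase electronic energy. The transfer of the thiophene has a 5.4 kcal/mol barrier. The barrier comes from a single starting conformer. The second minimum sits 9.2 kcal/mol below the first, with a return barrier of 14.6 kcal/mol.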